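In `FC(F)c1cccc[n:8]1.[CH2:6]1[O:2][O:5]1>>FC(F)c1cccc[n+:8]1[O-:2].[CH2:6]=[O:5]` one bond has to be made, N8-O2, and two have to be broken, O2-O5 and O2-C6. The step drawn here, read from left to right, is an oxidation of a pyridine at nitrogen to its N-oxide by a dioxirane. The dioxirane `[CH2:6]1[O:2][O:5]1` is a three-membered ring of C6, O2 and O5. Its O2 leaves that ring and ends on N8, the ring nitrogen of `FC(F)c1cccc[n:8]1`, a six-membered ring whose carbon next to N8 carries the difluoromethyl group. In the product `[O-:2][n+:8]1ccccc1C(F)F`, N8 bears a formal positive charge and O2 a formal negative charge. O5 stays on C6, and O5-C6 rises to a double bond, which gives `C=O`. How high does the saddle point between these two sides stand? How far does that number differ from one level of theory to another on one set of structures? And what reaction energy belongs to the step at each level?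

The saddle point and the minima on both sides were optimised at B3LYP-D3(BJ)/def2-SVP in gas phase, and every other level is a single point on those structures. Energies are given in electronic energy at B3LYP-D3(BJ)/def2-SVP in the gas phase and a barrier is counted from the separated molecules, unless something else is named. The calculation finds for the step a barrier of 11.4 kcal/mol in electronic energy above the separated molecules at B3LYP-D3(BJ)/def2-SVP in the gas phase. With the same basis set, a single point gives a barrier of 15.3 kcal/mol in electronic energy above the separated molecules at PBE0-D3(BJ)/def2-SVP//B3LYP-D3(BJ)/def2-SVP in the gas phase. The next single point gives a barrier of 25.5 kcal/mol in electronic energy above the separated molecules at M06-2X/6-31G(d)//B3LYP-D3(BJ)/def2-SVP in the gas phase. One of the pair that share a basis set yields a barrier of 21.8 kcal/mol in electronic energy above the separated molecules at ωB97X-D/def2-TZVP//B3LYP-D3(BJ)/def2-SVP in the gas phase. The other yields a barrier of 22.9 kcal/mol in electronic energy above the separated molecules at ωB97M-V/def2-TZVP//B3LYP-D3(BJ)/def2-SVP in the gas phase.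

Now the reaction energies, for the same five levels. The level of the optimisation assigns the step a reaction energy that comes to -33.7 kcal/mol in electronic energy between the separate, relaxed molecules of the two sides at B3LYP-D3(BJ)/def2-SVP in the gas phase. Taking the single points in the same order, the next entry is a reaction energy that comes to -32.3 kcal/mol in electronic energy between the separate, relaxed molecules of the two sides at PBE0-D3(BJ)/def2-SVP//B3LYP-D3(BJ)/def2-SVP in the gas phase. Then comes a reaction energy that comes to -24.0 kcal/mol in electronic energy between the separate, relaxed molecules of the two sides at M06-2X/6-31G(d)//B3LYP-D3(BJ)/def2-SVP in the gas phase. The pair that share a basis set give a reaction energy that comes to -28.2 kcal/mol in electronic energy between the separate, relaxed molecules of the two sides at ωB97X-D/def2-TZVP//B3LYP-D3(BJ)/def2-SVP in the gas phase, and a reaction energy that comes to -26.0 kcal/mol in electronic energy between the separate, relaxed molecules of the two sides at ωB97M-V/def2-TZVP//B3LYP-D3(BJ)/def2-SVP in the gas phase.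

How far does each barrier lie from the one at the level of the optimisation? For the single point on the same basis set, with B3LYP-D3(BJ)/def2-SVP as the reference, PBE0-D3(BJ)/def2-SVP//B3LYP-D3(BJ)/def2-SVP gives a barrier, counted from the separated molecules, that is 3.9 kcal/mol higher, in electronic energy in the gas phase. For the next one, with B3LYP-D3(BJ)/def2-SVP as the reference, M06-2X/6-31G(d)//B3LYP-D3(BJ)/def2-SVP gives a barrier, counted from the separated molecules, that is 14.1 kcal/mol higher, in electronic energy in the gas phase. Within the pair that share a basis set, with B3LYP-D3(BJ)/def2-SVP as the reference, ωB97X-D/def2-TZVP//B3LYP-D3(BJ)/def2-SVP gives a barrier, counted from the separated molecules, that is 10.4 kcal/mol higher, in electronic energy in the gas phase. For the remaining single point, with B3LYP-D3(BJ)/def2-SVP as the reference, ωB97M-V/def2-TZVP//B3LYP-D3(BJ)/def2-SVP gives a barrier, counted from the separated molecules, that is 11.5 kcal/mol higher, in electronic energy in the gas phase.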